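Two new bonds have to be made in the step `CC[N+:7](=[CH2:5])[O-:6].CS(=O)(=O)/[N:1]=[CH:4]/C>>CC[N:7]1[CH2:5][N:1](S(C)(=O)=O)[C@H:4](C)[O:6]1`. C5-N1 forms between the methylene end of the first partner and the imine nitrogen, and O6-C4 forms between the oxygen of that partner and the imine carbon. In the same step, C5-N7 drops to a single bond and N1-C4 drops to a single bond. N7 carries the ethyl group, N1 the methylsulfonyl group and C4 the methyl group. The atoms N7, C5, N1, C4 and O6 close a ring of five atoms in `CC[N:7]1[CH2:5][N:1](S(C)(=O)=O)[C@H:4](C)[O:6]1`, and the formal charges on N7 and O6 are gone. The step drawn here, read from left to right, is a 1,3-dipolar cycloaddition of a nitrone to an imine. At the saddle point the reacting atoms form a ring of five atoms, and its shape is exo, with the methylsulfonyl group as the reference.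

How high is that saddle point? What becomes of its height when the kind of energy changes? Where does the step lead?

The level is ωB97M-V/def2-TZVP//B3LYP-D3(BJ)/def2-SVP in the gas phase and the energies are given in electronic energy, unless something else is named; a barrier is counted from the separated molecules. On this footing the calculation gives a 2.8 kcal/mol barrier in electronic energy above the separated molecules at ωB97M-V/def2-TZVP//B3LYP-D3(BJ)/def2-SVP in the gas phase. The structures stay the same through what comes next, and only the kind of energy changes. Zero-point energy is the vibrational energy that a molecule keeps even in its lowest state. With this term included, the step has a 5.1 kcal/mol barrier in electronic energy with zero-point energy above the separated molecules at ωB97M-V/def2-TZVP//B3LYP-D3(BJ)/def2-SVP in the gas phase. The next kind is enthalpy, where the step shows a 4.2 kcal/mol barrier in enthalpy above the separated molecules at ωB97M-V/def2-TZVP//B3LYP-D3(BJ)/def2-SVP in the gas phase.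

Free energy comes next, with all vibrations treated as harmonic. Here the calculation finds an 18.4 kcal/mol barrier in free energy (harmonic, 1 atm) above the separated molecules at ωB97M-V/def2-TZVP//B3LYP-D3(BJ)/def2-SVP in the gas phase. At the level of the geometries, the same passage has a size of its own: going from electronic energy to free energy (harmonic, 1 atm) at B3LYP-D3(BJ)/def2-SVP in the gas phase raises the barrier, counted from the separated molecules, by 15.6 kcal/mol. The treatment of the low modes is the next choice. Handled after Grimme, they leave the step with a 19.1 kcal/mol barrier in free energy (low modes after Grimme, 1 atm) above the separated molecules at ωB97M-V/def2-TZVP//B3LYP-D3(BJ)/def2-SVP in the gas phase.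

The standard state is the last choice. The harmonic treatment then comes to a 16.5 kcal/mol barrier in free energy (harmonic, 1 M) above the separated molecules at ωB97M-V/def2-TZVP//B3LYP-D3(BJ)/def2-SVP in the gas phase. The treatment after Grimme comes to a 17.2 kcal/mol barrier in free energy (low modes after Grimme, 1 M) above the separated molecules at ωB97M-V/def2-TZVP//B3LYP-D3(BJ)/def2-SVP in the gas phase.

What remains is where the step leads. The path ends with a -8.6 kcal/mol reaction energy in electronic energy between the minima at the two ends of the path at B3LYP-D3(BJ)/def2-SVP in the gas phase. The step has a -14.7 kcal/mol reaction energy in electronic energy between the minima at the two ends of the path at ωB97M-V/def2-TZVP//B3LYP-D3(BJ)/def2-SVP in the gas phase.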